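Question: how high is the barrier for this cyclic ketone to lose carbon monoxide, and what does its transition state look like?

The forecaster could see the structures, the bonds that change, the level and the medium; it could see no number of the calculation. The step as drawn is `C[C:5]1=[C:6](c2ccc(C#N)cc2)[CH2:3][C:4](=[O:7])[CH2:2]1>>C[C:5]([C:6](c1ccc(C#N)cc1)=[CH2:3])=[CH2:2].[C-:4]#[O+:7]`. As drawn, from left to right, this step is a cheletropic loss of carbon monoxide from a cyclic ketone to a diene.

The reactant holds a five-membered ring. That ring runs through C2, C4, C3, C6 and C5. C4 carries O7 as the ketone oxygen and stands between the two methylene carbons C2 and C3. C5 carries a methyl group, C6 carries a benzene ring with a cyano group para to it, and C5 and C6 share the ring's double bond. Both C3-C4 and C2-C4 break, so C4 leaves with O7 as carbon monoxide. In the drawn product C4-O7 rises to a triple bond, C3-C6 rises to a double bond, C5-C2 rises to a double bond and C6-C5 drops to a single bond, which leaves a diene with methylene ends at C2 and C3.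

The forecaster reasoned that both bonds to C4 would lengthen in a single transition state. The forecaster argued that breaking two carbon-carbon sigma bonds in concert should be costly. It thought that the methyl and aryl groups should stabilise the new diene and lower the barrier somewhat. The forecaster reasoned, mistakenly, that the aryl group would delocalise radical-like character developing at C3; that group sits on C6, the middle carbon of the allyl unit, and such character spreads to C5 instead. It expected C3-C4 to be a little longer than C2-C4 for that reason. The forecaster concluded that the transition state would be central.

Now the calculation. The path has a single stage, with a single imaginary frequency of 505i cm-1 at its saddle point. The optimised structure has C3-C4 at 1.53 Å at the reactant end of the path and C2-C4 at 1.53 Å. The geometry of the saddle point comes next. Its first distance is C3-C4 at 2.07 Å at the transition state; for that distance, the forecast of 2.15 Å for C3-C4 came out 0.08 Å too long, which counts as a hit. The partner distance is C2-C4 at 2.16 Å. The forecast of 2.05 Å for C2-C4 came out 0.11 Å too short, which counts as a hit. C3-C4 at the transition state, 2.07 Å, is shorter than C2-C4, 2.16 Å. The forecast that C3-C4 would be the longer bond does not hold.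

Bonding is the next question. Bond orders are Wiberg bond orders in the IAO basis and charges are IAO charges, at B3LYP-D3(BJ)/def2-SVP. The bond order of C3-C4 at the transition state, 0.43, and that of C2-C4, 0.38, are about the same. The carbon frame shows a bond order of 1.38 for C3-C6 at the transition state, a bond order of 1.43 for C5-C2 and a bond order of 1.33 for C6-C5. The ketone carbon and its oxygen have a bond order of 2.25 for C4-O7. C4 itself carries a charge of 0.39 e on C4 at the reactant end of the path, and then a charge of 0.21 e on C4 at the transition state.

How far along the path does the saddle point stand? C3-C4 has made 56% of its change in bond order, and C2-C4 has made 61% of its change in bond order. On average the two breaking bonds stand at 58% of their change in bond order. The blind forecast that the transition state would be central holds: the saddle point is central.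

The energy of the step remains. What follows is free energy (harmonic, 1 M) at ωB97M-V/def2-TZVP on geometries from B3LYP-D3(BJ)/def2-SVP in the gas phase wherever nothing else is named, with each barrier counted from the minimum at the reactant end of the path. The step as a whole has a reaction energy of 18.4 kcal/mol in free energy (harmonic, 1 M) between the minima at the two ends of the path at ωB97M-V/def2-TZVP//B3LYP-D3(BJ)/def2-SVP in the gas phase. The barrier is the last quantity to settle. On the geometries optimised at B3LYP-D3(BJ)/def2-SVP, the saddle point's and those of the minima on both sides, the barrier in free energy (harmonic, 1 M) above the minimum at the reactant end of the path in the gas phase comes to 53.0 kcal/mol at B3LYP-D3(BJ)/def2-SVP, 52.9 kcal/mol at B3LYP/6-31G(d), 52.2 kcal/mol at M06-2X/6-311+G(d,p), 54.0 kcal/mol at M06-2X/6-31G(d) and 54.5 kcal/mol at ωB97M-V/def2-TZVP. The blind forecast of 43.0 kcal/mol for the barrier in free energy (harmonic, 1 M) above the minimum at the reactant end of the path at ωB97M-V/def2-TZVP//B3LYP-D3(BJ)/def2-SVP in the gas phase came out 11.5 kcal/mol too low.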